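Which bonds have to be made and which broken, and between which labelled atoms, in `c1ccc([N+:5](=[CH2:8])[O-:6])cc1.CC/[CH:9]=[CH:3]/C=O>>CC[C@@H:9]1[O:6][N:5](c2ccccc2)[CH2:8][C@H:3]1C=O`? As drawn, from left to right, this step is a 1,3-dipolar cycloaddition of a nitrone to an alkene.

Start with the left side: what are you looking at? The nitrone has a methylene end, C8, doubly bonded to N5, and N5 also carries a phenyl group and O6. Formally, N5 bears the positive charge and O6 the negative one. The alkene partner is an aldehyde with a chain of five carbons. C3 and C9 share its double bond; C3 holds the formyl group and one hydrogen, and C9 holds an ethyl group and one hydrogen.

Now the right side: what has become of your two molecules? They are one molecule, a five-membered ring of three carbons, one nitrogen and one oxygen, with no formal charge on it. Which bonds are new? You can count two. C8-C3 forms, joining the methylene end to the carbon with the formyl group, and O6-C9 forms, joining the oxygen to the carbon with the ethyl group. And which are gone? Look at the two double bonds of the left side: C8-N5 drops to a single bond, and C3-C9 drops to a single bond. What is lost in each case is the second bond of the pair. Where does that leave N5? It has three single bonds and is a neutral nitrogen. The product as drawn has two stereocentres, at C3 and C9.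

All energies are electronic energies in the gas phase; only the level of the energy changes: the geometries are those of B3LYP-D3(BJ)/def2-SVP; reaction energies are differences between the separate, relaxed molecules of the two sides. This step's reaction energy is -33.1 kcal/mol at B3LYP-D3(BJ)/def2-SVP and -36.4 kcal/mol at ωB97M-V/def2-TZVP, a shift of -3.3 kcal/mol. In this class, with 482 steps counted, shifts run from -6.0 kcal/mol to -2.4 kcal/mol in eight cases of ten, with a median of -3.8 kcal/mol; this step, one of those counted, lies inside that span. Given a further step of the class, take 3.8 kcal/mol off the value at B3LYP-D3(BJ)/def2-SVP, and the result estimates its reaction energy at ωB97M-V/def2-TZVP, with a margin of 2.2 kcal/mol, as far as that span reaches from the median; it is the shift's spread that the margin measures: how near either level comes to the true value is another matter. This step by the rule: -33.1 kcal/mol less 3.8 kcal/mol comes to -36.9 kcal/mol, against -36.4 kcal/mol at ωB97M-V/def2-TZVP; the difference, 0.5 kcal/mol, is inside the margin.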